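On seeing `Fc1ccccc1[C@@H:6]([C:9]#[CH:5])[O:4][CH:7]=[CH2:8]` next to `Fc1ccccc1[CH:6]=[C:9]=[CH:5][CH2:8][CH:7]=[O:4]`, the forecaster thought of a shift around six atoms in one go. The drawn structures alone show what has to happen. O4-C6 breaks. C8-C5 forms at the free end of the alkyne. C7-O4 rises to a double bond and gives the aldehyde. C6-C9 rises to a double bond and gives one side of the allene. C8-C7 drops to a single bond, and C9-C5 drops from a triple to a double bond. C6 bears the fluorinated phenyl ring, and O4 sits between C6 and the vinyl group.

What would somebody need to settle before naming a number? The forecaster reasoned that positive character developing on C6 would be spread into the aryl ring. It reasoned that the lone pairs on O4 would carry the negative character growing at the oxygen end. From this it expected the breaking bond to be stretched beyond a normal single bond at the saddle point. The new carbon-carbon contact should still be long, the forecaster argued, because the linear alkyne end would have to bend to be attacked. On the energy, the forecaster thought that bending the alkyne would add cost, and it expected the benzylic position of C6 to give part of that back. As for the look of the saddle point, the forecaster judged that it would be central.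

Is there really one saddle point and one passage? In the calculation the reacting atoms form a ring of six atoms at the transition state, which has a single imaginary frequency of 407i cm-1, and the path has a single stage.

How long is the bond that is being given up? It starts with O4-C6 at 1.43 Å at the reactant end of the path, and the optimised saddle point has O4-C6 at 1.89 Å at the transition state. The forecast of 2.00 Å for O4-C6 was 0.11 Å too long, which counts as a hit.

And the bond that is being made? The same structure shows C8-C5 at 2.43 Å, against C8-C5 at 1.51 Å at the product end of the path. On that distance, the blind forecast of 2.25 Å for C8-C5 at the transition state was 0.18 Å too short.

Which of the two stretches does the imaginary mode carry? Of the stretching of the two forming and breaking bonds in the imaginary mode, O4-C6 makes up 52%, and of the stretching of the two forming and breaking bonds in the imaginary mode, C8-C5 makes up 48%.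

Lengths do not say how much bonding is left, so a measure of bonding is needed. For what comes next, the bond orders are of Wiberg's kind, in the IAO basis and the charges are IAO charges, at B3LYP-D3(BJ)/def2-SVP. The two sigma bonds come out with a bond order of 0.44 for O4-C6 at the transition state and a bond order of 0.23 for C8-C5. Around the rest of the ring stand a bond order of 1.35 for C7-O4, a bond order of 1.29 for C6-C9 and a bond order of 1.58 for C8-C7. The former triple bond keeps a bond order of 2.56 for C9-C5. How far along is each sigma bond, then? O4-C6 has made 52% of its change in bond order, while C8-C5 has made 23% of its change in bond order. The evenness of all six changes is expressed by a synchronicity of 0.61 at the transition state. For the pair as a whole, the two forming and breaking bonds have made 37% of their change in bond order on average at the transition state. Where that places the saddle point on the way from reactant to product is the next question: the blind forecast that the transition state would be central does not hold: the saddle point is early.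

What is left is the height, and a height means nothing until its terms are fixed. Here energies are given in electronic energy at ωB97M-V/def2-TZVP//B3LYP-D3(BJ)/def2-SVP in the gas phase, unless something else is named, and a barrier is counted from the reactant at its lowest located minimum. Where does the path end? The rearrangement has a reaction energy of -25.1 kcal/mol in electronic energy between the separate, relaxed molecules of the two sides at ωB97M-V/def2-TZVP//B3LYP-D3(BJ)/def2-SVP in the gas phase. Does a surrounding medium touch the climb? Going from the gas phase to a conductor-like polarizable continuum model of toluene at B3LYP-D3(BJ)/def2-SVP, in electronic energy, moves the barrier, counted from the reactant at its lowest located minimum, by 0.2 kcal/mol, which counts as about the same. Going from the gas phase to the SMD (solvation model based on density) continuum model of acetonitrile at B3LYP-D3(BJ)/def2-SVP, in electronic energy, moves the barrier, counted from the reactant at its lowest located minimum, by 0.9 kcal/mol, which counts as about the same. How much depends on the functional chosen for the energy? One answer is a barrier of 23.4 kcal/mol in electronic energy above the reactant at its lowest located minimum at B3LYP/6-31G(d)//B3LYP-D3(BJ)/def2-SVP in the gas phase. Another is a barrier of 29.4 kcal/mol in electronic energy above the reactant at its lowest located minimum at ωB97X-D/6-311+G(d,p)//B3LYP-D3(BJ)/def2-SVP in the gas phase. The reference treatment yields a barrier of 30.4 kcal/mol in electronic energy above the reactant at its lowest located minimum at ωB97M-V/def2-TZVP//B3LYP-D3(BJ)/def2-SVP in the gas phase. The blind forecast of 27.5 kcal/mol for the barrier in electronic energy above the reactant at its lowest located minimum at ωB97M-V/def2-TZVP//B3LYP-D3(BJ)/def2-SVP in the gas phase was 2.9 kcal/mol too low.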